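A: How much of the new ring bond is there at the transition state, and how high does that point stand?

B: Put the structures down to begin with.

A: `COC(=O)c1ccc([C:5]#[N+:4][N-:6][C:3](C2CC2)=[O:8])cc1>>COC(=O)c1ccc(-[c:5]2[n:4][n:6][c:3](C3CC3)[o:8]2)cc1`

B: And the name of the step?

A: As drawn, from left to right, this step is a ring closure of an N-acyl nitrile imine to a 1,3,4-oxadiazole.

B: Read the drawing for me. What is joined to what?

A: In the reactant, an open chain runs through C5, N4, N6, C3 and O8. C5 is triple-bonded to N4, N4 carries a positive formal charge and N6 a negative one, and C3 is double-bonded to O8. The benzene ring with its ester group stands on C5, and the cyclopropyl ring stands on C3.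

B: And what has to happen to those atoms?

A: C5-O8 forms. The product ring has five atoms. As drawn, no bond breaks.

B: What about C5-N4, C3-O8 and N6-C3, whose drawn bonds differ between the two ends? How long is C5-O8 at the saddle point, and how far has each of the others moved?

A: By bond order is meant the Wiberg bond order in the IAO basis, by charge the IAO charge, at B3LYP-D3(BJ)/def2-SVP. The transition state has C5-O8 measuring 2.31 Å at the transition state, against C5-O8 measuring 1.37 Å at the product end of the path. The new bond shows a C5-O8 bond order of 0.21 at the transition state, and C5-O8 has covered 16% of the way to its product bond order.

B: And the three neighbours?

A: The optimised structure has a C5-N4 bond order of 2.19, a C3-O8 bond order of 1.62 and an N6-C3 bond order of 1.18.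

B: Where does that place the saddle point between the two ends, and does the path break into parts?

A: This is an early transition state, and along the path the bonds change in one stage.

B: C5 and O8 are the two atoms that meet. What happens to the charge on each of them on the way up?

A: The carbon holds a charge of 0.09 e on C5 at the reactant end of the path and a charge of 0.18 e on C5 at the transition state. The oxygen carries a charge of -0.47 e on O8 at the reactant end of the path and a charge of -0.46 e on O8 at the transition state.

B: That leaves the second half of my colleague's opening question. How high is the climb, and where does the step end?

A: Here the level is ωB97M-V/def2-TZVP//B3LYP-D3(BJ)/def2-SVP in the gas phase, energies are told in free energy (low modes after Grimme, 1 atm) and a barrier is measured from the minimum at the reactant end of the path, save where something else is named. The climb comes out as a 5.2 kcal/mol barrier above the minimum at the reactant end of the path, in free energy (low modes after Grimme, 1 atm) at ωB97M-V/def2-TZVP//B3LYP-D3(BJ)/def2-SVP in the gas phase. The step ends with a -38.4 kcal/mol reaction energy between the minima at the two ends of the path, in free energy (low modes after Grimme, 1 atm) at ωB97M-V/def2-TZVP//B3LYP-D3(BJ)/def2-SVP in the gas phase.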